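Let us put the step on the board: `c1(c[c:1]c(nn1)OC[CH:2]=[CH2:6])-c1ccc(-n2c(C)ncc2)cc1>>c1(-c2c[c:1]3[C@H:2](COc3nn2)[CH2:6])ccc(cc1)-n1ccnc1C`. C1 is the ring carbon of the pyridazine that carries the unpaired electron, and its ring neighbour bears the allyloxy group. C2 is the internal carbon of the allyl double bond, one methylene group away from the oxygen, and C6 is the terminal carbon of that double bond. Comparing the two sides, we see that C2-C1 forms and C6-C2 becomes a single bond. The product carries its radical centre on C6.

In kind, the step is a five-membered ring closure by an aryl radical on an allyl group.

What did the structures suggest before any numbers? The forecaster reasoned that an aryl sigma radical is very reactive. It argued that a strong sigma bond is gained for a much weaker alkene pi bond, and it expected a low intrinsic barrier. The forecaster thought the main cost should be geometric, with the short tether having to bring C2 toward the in-plane radical orbital. It assumed a further entropic penalty for freezing the rotors of the allyl chain. The forecaster expected an early transition state with a long forming bond, and it reasoned that the tether would keep this bond shorter than in an intermolecular addition.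

Now we look at the saddle point. The optimised structure has a C2-C1 separation of 2.26 Å at the saddle point. The forecast of 2.30 Å for C2-C1 lay 0.04 Å too long. For the alkene bond we have C6-C2 of length 1.32 Å at the reactant end, C6-C2 measuring 1.35 Å at the saddle and C6-C2 measuring 1.48 Å at the end of the path. For the ring bond we note a C2-C1 distance of 1.51 Å at the path's product end.

How high is the climb? The source of the structures and energies is OrbMol v2, which is a neural network potential. For the energies, the zero is the path's first minimum, with gas-phase free energy (low modes after Grimme, 1 atm and 298 K). The calculation gives a barrier of 3.7 kcal/mol. The blind guess of 6.0 kcal/mol for the barrier proved 2.3 kcal/mol too high. And where does the step finish? We arrive at a -31.1 kcal/mol reaction energy, from one end of the path to the other. The path was traced from one starting conformer. The potential approximates ωB97M-V in def2-TZVPD.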